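Start with the drawing: `CC(C)C[C:8](=[CH2:1])[CH2:7][Se@:6](C)=[O:2]>>CC(C)C[C:8]([CH2:1][O:2][Se:6]C)=[CH2:7]`. On the left, C8 carries an isobutyl group and has two other neighbours: the methylene end C1, joined to it by a double bond, and the methylene carbon C7, joined to it by a single bond. C7 is the carbon that holds selenium. Se6 carries a methyl group and a double bond to O2. On the left selenium is drawn with a stereo mark, and on the right it has none. The reacting atoms thus run in a chain from O2 through Se6, C7 and C8 to C1, so the oxygen at one end of the chain and the methylene carbon at the other are the pair that meet.

On the right, O2 sits on C1, Se6 stays on O2 with its methyl group, and C7 has become the methylene end of the double bond. Read as bonds, C1-O2 forms and C7-Se6 breaks. C8-C7 rises to a double bond, C1-C8 drops to a single bond, and Se6-O2 drops to a single bond. The isobutyl group and the methyl group keep their bonds in the drawing.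

As drawn, from left to right, this step is a [2,3]-sigmatropic rearrangement of an allylic sulfoxide or selenoxide (the Mislow-Evans type).

A drawing leaves two things open: where the transition state sits along the path, and how high it stands. For those we turn to the calculation. Unless something else is named, an energy here is an electronic energy at B3LYP-D3(BJ)/def2-SVP in the gas phase, and a barrier is counted from the minimum at the reactant end of the path. Bond orders are Wiberg bond orders in the IAO basis.

The atoms to watch are C1 and O2, and C7 and Se6: 26% into the stretch of the path in which the bonds change, the electronic energy at B3LYP-D3(BJ)/def2-SVP in the gas phase stands at 7.3 kcal/mol above the minimum at the reactant end of the path; C1-O2 is 2.40 Å long (bond order 0.16), C7-Se6 is 2.32 Å long (0.58).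

Where does the transition state lie? The transition state lies at 46% of the stretch of the path in which the bonds change. Judged by how far the bond changes have come, the transition state is early. The reacting atoms there form a ring of five atoms: O2, Se6, C7, C8 and C1. The path has a single stage.

How high is that transition state? In the calculation, the climb comes out as a barrier of 9.4 kcal/mol in electronic energy above the minimum at the reactant end of the path at B3LYP-D3(BJ)/def2-SVP in the gas phase. Beside it stands a barrier of 17.8 kcal/mol in electronic energy above the minimum at the reactant end of the path at ωB97M-V/def2-TZVP//B3LYP-D3(BJ)/def2-SVP in the gas phase.

Now back to C1 and O2, and to C7 and Se6: 73% into the stretch of the path in which the bonds change, the electronic energy at B3LYP-D3(BJ)/def2-SVP in the gas phase stands at 2.2 kcal/mol above the minimum at the reactant end of the path; C1-O2 is 1.72 Å long (bond order 0.72), C7-Se6 is 2.70 Å long (0.16).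

At 73% of that stretch the path is not yet at its end: the energy there lies 22.2 kcal/mol above the minimum at the product end of the path. The step as a whole carries a -20.0 kcal/mol reaction energy in electronic energy between the minima at the two ends of the path at B3LYP-D3(BJ)/def2-SVP in the gas phase.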